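Which bonds have to be made and broken here? Read them off the reaction as drawn: `F[B-:2](F)([CH2:3][CH:5]=[CH2:9])[N+:6](Cc1ccc(Cl)cc1)=[CH2:8]>>F[B:2](F)[N:6](Cc1ccc(Cl)cc1)[CH2:8][CH2:9][CH:5]=[CH2:3]`. C9-C8 forms and C3-B2 breaks. As drawn, from left to right, this step is a transfer of the allyl group from boron to the imine carbon within the adduct of an allylborane with an imine, over a ring of six, giving an aminoborane.

What do you find at the reacting atoms of `[CH2:9]=[CH:5][CH2:3][B-:2](F)(F)[N+:6](=[CH2:8])Cc1ccc(Cl)cc1`? B2 bears two fluorines and the allyl group, which is attached through C3, and B2 is also bonded to N6. The formal negative charge stands on B2 and the formal positive charge on N6. Besides B2, N6 bears a para-chlorobenzyl group and a double bond to C8, a bare methylene end. Now follow the allyl group: C3 is a methylene carbon, C5 bears one hydrogen, and C9 is a methylene end joined to C5 by a double bond.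

What else changes in the drawing? C9-C5 drops to a single bond, C5-C3 rises to a double bond, and N6-C8 drops to a single bond. And at the saddle point? There the reacting atoms B2, C3, C5, C9, C8 and N6 form a ring of six atoms, in a boat.

What is new in the product, `[CH2:3]=[CH:5][CH2:9][CH2:8][N:6](Cc1ccc(Cl)cc1)[B:2](F)F`? C8 and C9 are now two linked methylene groups in a chain of four carbons on N6, with C3 as the methylene end of that chain. B2 now bears two fluorines and N6, and neither B2 nor N6 carries a formal charge.

Gas phase, electronic energies, barriers from the reactant at its lowest located minimum; the geometries come from B3LYP-D3(BJ)/def2-SVP. At B3LYP-D3(BJ)/def2-SVP this step's barrier is 12.0 kcal/mol, at B3LYP-D3(BJ)/def2-TZVP 13.8 kcal/mol: a move by +1.8 kcal/mol. In its class 192 steps are computed alike, median move +1.4 kcal/mol; eight of ten of those steps lie between +1.0 kcal/mol and +1.9 kcal/mol: this step lies inside that span. For a next step of this class computed alike, add the class's median to its barrier at B3LYP-D3(BJ)/def2-SVP and allow 0.5 kcal/mol either way for the barrier at B3LYP-D3(BJ)/def2-TZVP: it held in eight of ten or more of these steps. Before anything is added, this step's two barriers stand 1.8 kcal/mol apart; counting the median in, the sum is 13.4 kcal/mol, the distance 0.4 kcal/mol: within the allowance. This step is itself among the 192 steps counted.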